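Two bonds have to break in the step `C[C@H:6]1[CH:4]=[C:2](c2ccc(C#N)cc2)[CH2:1][C:8](=O)[O:5]1>>C/[CH:6]=[CH:4]\[C:2](c1ccc(C#N)cc1)=[CH2:1].O=[C:8]=[O:5]`: C1-C8 and C6-O5. The reactant holds a six-membered ring with one ring oxygen and one carbonyl carbon. C6 carries the methyl group, and C2 carries the para-cyanophenyl group. Around the ring, C1-C2 rises to a double bond, C4-C6 rises to a double bond, and C2-C4 drops to a single bond. O5-C8 rises to a double bond as well, and C8 leaves with both its oxygens as carbon dioxide. The four carbons C1, C2, C4 and C6 remain as the diene.

The step drawn here, read from left to right, is a retro-hetero-Diels-Alder loss of carbon dioxide from a 3,6-dihydro-2-pyranone to a diene.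

How high is the saddle point between these two ends? And once a height is named, what becomes of it when the kind of energy, the level or the medium changes?

Barriers are counted from the reactant at its lowest located minimum; unless something else is named they are given in electronic energy, in the gas phase, at ωB97M-V/def2-TZVP//B3LYP-D3(BJ)/def2-SVP. On that footing, the calculation places the saddle point at a barrier of 49.5 kcal/mol in electronic energy above the reactant at its lowest located minimum at ωB97M-V/def2-TZVP//B3LYP-D3(BJ)/def2-SVP in the gas phase.

The next rung of the ladder is zero-point energy, and there the step stands at a barrier of 46.9 kcal/mol in electronic energy with zero-point energy above the reactant at its lowest located minimum at ωB97M-V/def2-TZVP//B3LYP-D3(BJ)/def2-SVP in the gas phase. The enthalpy rung comes to a barrier of 47.1 kcal/mol in enthalpy above the reactant at its lowest located minimum at ωB97M-V/def2-TZVP//B3LYP-D3(BJ)/def2-SVP in the gas phase. Free energy in its harmonic form has a barrier of 46.9 kcal/mol in free energy (harmonic, 1 atm) above the reactant at its lowest located minimum at ωB97M-V/def2-TZVP//B3LYP-D3(BJ)/def2-SVP in the gas phase. The treatment of the low modes after Grimme yields a barrier of 46.7 kcal/mol in free energy (low modes after Grimme, 1 atm) above the reactant at its lowest located minimum at ωB97M-V/def2-TZVP//B3LYP-D3(BJ)/def2-SVP in the gas phase.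

One choice remains. The standard state of a free energy names the reference at which each species is counted: a fixed molar concentration for a dissolved species, and a fixed pressure for a gas. On the molar footing, the harmonic form has a barrier of 46.9 kcal/mol in free energy (harmonic, 1 M) above the reactant at its lowest located minimum at ωB97M-V/def2-TZVP//B3LYP-D3(BJ)/def2-SVP in the gas phase. The low-mode form on that footing stands at a barrier of 46.7 kcal/mol in free energy (low modes after Grimme, 1 M) above the reactant at its lowest located minimum at ωB97M-V/def2-TZVP//B3LYP-D3(BJ)/def2-SVP in the gas phase.

The same ladder can also be read as shifts at the level that supplied the geometries. For the first rung, going from electronic energy to electronic energy with zero-point energy at B3LYP-D3(BJ)/def2-SVP in the gas phase lowers the barrier, counted from the reactant at its lowest located minimum, by 2.6 kcal/mol. For the enthalpy rung, going from electronic energy to enthalpy at B3LYP-D3(BJ)/def2-SVP in the gas phase lowers the barrier, counted from the reactant at its lowest located minimum, by 2.4 kcal/mol. For the low-mode form, going from electronic energy to free energy (low modes after Grimme, 1 atm) at B3LYP-D3(BJ)/def2-SVP in the gas phase lowers the barrier, counted from the reactant at its lowest located minimum, by 2.8 kcal/mol.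

What happens when the structures stay and the method of the energy changes? Keeping the structures of the saddle point and of the minima on both sides as B3LYP-D3(BJ)/def2-SVP gave them, the barrier in electronic energy above the reactant at its lowest located minimum in the gas phase is 43.1 kcal/mol at B3LYP-D3(BJ)/def2-SVP, 43.2 kcal/mol at B3LYP/6-31G(d), 46.8 kcal/mol at ωB97X-D/6-311+G(d,p) and 49.5 kcal/mol at ωB97M-V/def2-TZVP. Set against the level of the geometries, going from B3LYP-D3(BJ)/def2-SVP to B3LYP/6-31G(d)//B3LYP-D3(BJ)/def2-SVP, in electronic energy in the gas phase, moves the barrier, counted from the reactant at its lowest located minimum, by 0.1 kcal/mol, which counts as about the same. In the same comparison, going from B3LYP-D3(BJ)/def2-SVP to ωB97X-D/6-311+G(d,p)//B3LYP-D3(BJ)/def2-SVP, in electronic energy in the gas phase, raises the barrier, counted from the reactant at its lowest located minimum, by 3.7 kcal/mol.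

What does a surrounding continuum do to the saddle point? Going from the gas phase to a conductor-like polarizable continuum model of acetonitrile at B3LYP-D3(BJ)/def2-SVP, in electronic energy, lowers the barrier, counted from the reactant at its lowest located minimum, by 2.7 kcal/mol. With the second model of that solvent, going from the gas phase to the SMD (solvation model based on density) continuum model of acetonitrile at B3LYP-D3(BJ)/def2-SVP, in electronic energy, lowers the barrier, counted from the reactant at its lowest located minimum, by 2.1 kcal/mol. Turning to the other solvent, going from the gas phase to a conductor-like polarizable continuum model of toluene at B3LYP-D3(BJ)/def2-SVP, in electronic energy, lowers the barrier, counted from the reactant at its lowest located minimum, by 1.4 kcal/mol. With the second model of this one, going from the gas phase to the SMD (solvation model based on density) continuum model of toluene at B3LYP-D3(BJ)/def2-SVP, in electronic energy, moves the barrier, counted from the reactant at its lowest located minimum, by 0.9 kcal/mol, which counts as about the same.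

The geometry's own level reports a 0.6 kcal/mol reaction energy in electronic energy between the minima at the two ends of the path at B3LYP-D3(BJ)/def2-SVP in the gas phase. The step carries a 1.3 kcal/mol reaction energy in electronic energy between the minima at the two ends of the path at ωB97M-V/def2-TZVP//B3LYP-D3(BJ)/def2-SVP in the gas phase.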